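Notes to self on this step, as drawn: `C1(N(c2ccc(cc2)[N+]([O-])=O)[C@@H]([N:1]2[C@H]1CCC2)c1occc1)=O.C[CH2:3][Br:8]>>C[CH2:3][N@+:1]12CCC[C@H]1C(=O)N(c1ccc([N+](=O)[O-])cc1)[C@@H]2c1ccco1.[Br-:8]`.

The forecaster reasoned that two neutral partners would become a charge-separated ion pair. It expected the barrier to go up with nothing there to stabilise that separation.

What happens here is an SN2 attack on an alkyl halide by a tertiary amine.

Reading the drawing: the substrate is two fused five-membered rings, with a furan ring on one carbon and a nitrophenyl group on the amide nitrogen. N1 is the nitrogen shared by both rings, bonded to three carbons. C3 is the methylene carbon of the bromoethane, bonded to Br8 and a methyl group. N1-C3 forms and C3-Br8 breaks.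

The forecaster judged N1 to be a poor nucleophile. It reasoned that the carbon bearing the furan ring and the ring carbon next to the carbonyl would make the lone pair less basic and hinder the approach. It thought the methyl group on C3 would slow things a little further. The forecaster expected some relief from bromide as a good leaving group. It also thought the nitrophenyl group could interact favourably with the departing anion. The forecaster concluded that the barrier should be above that of a simple amine with a methyl halide.

For the geometry, the forecaster reasoned that the need to separate charge would push the transition state toward the products. It expected C3-Br8 to be stretched well past its normal length. The forecaster expected N1-C3 to be fairly short, though the hemming in around N1 should keep it slightly longer than with an unhindered amine.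

Over to the calculation. Gas-phase electronic energy is meant, counted from the two partners' complex, save where noted. The source of both geometries and energies is OrbMol v2, a neural network potential.

How high is the step? It comes with a barrier that comes to 35.4 kcal/mol. The blind forecast of 30.0 kcal/mol for the barrier lay 5.4 kcal/mol too low. One starting conformer stands behind the barrier.

With the energy done, the geometry. Bond orders (Wiberg) and charges are those of GFN2-xTB. The atoms N1, C3 and Br8 make an angle N1-C3-Br8 of 161° at the transition state.

Take the carbon-bromine bond next. The reactant has a C3-Br8 distance of 1.95 Å at the reactant end. Beside it stands a C3-Br8 distance of 2.57 Å at the saddle point. The forecast of 2.57 Å for C3-Br8 turned out right to the printed digit. Alongside that length comes C3-Br8 with a bond order of 0.48.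

That leaves the new bond. The product has N1-C3 of length 1.51 Å in the path's last minimum. The saddle point has N1-C3 with a bond order of 0.39 in the transition state and an N1-C3 distance of 1.92 Å in the transition structure. The guess of 2.02 Å for N1-C3 proved 0.10 Å too long. The potential approximates ωB97M-V/def2-TZVPD.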